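How high is the barrier for this step? I start with the drawing.

`[Pd+:6]<-1([CH2:3][CH2:1]c2nc3n(Cc4cccc(C)c4)cnc3c(N(C)C)n2)<-[P:5](C(C)C)(CC[P:4]1(C(C)C)C(C)C)C(C)C>>[PdH+:6]<-1<-2(<-[P:4](C(C)C)(CC[P:5]2(C(C)C)C(C)C)C(C)C)<-[CH:1](c2nc3c(c(N(C)C)n2)ncn3Cc2cc(C)ccc2)=[CH2:3]1`

The change drawn is a beta-hydride elimination at cationic palladium. I read the metal first. Pd6 carries C3, a methylene carbon, and C3 is bonded to C1. C1 holds H1 and a purine ring system. The pyrimidine part of that system meets C1, and it bears a dimethylamino group. The imidazole part bears a methylbenzyl group on nitrogen. The ligands on Pd6 at the start include bis(diisopropylphosphino)ethane. I see a chelate ring through P4 and P5, with isopropyl groups on both phosphorus atoms.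

OrbMol v2 (a neural network potential) gave both geometries and energies. Which atoms move? As drawn, Pd6-H1 forms, and C1-H1 breaks; C1 joins Pd6 as part of the bound alkene. The purine stays on C1 throughout, and C3 stays on Pd6.

The drawing leaves some things open. Does anything else touch the metal at the start? At the start H1 and C1 are held by Pd6 in an agostic contact, which the drawing does not show. What stands opposite what around Pd6? At the start C3 stands across Pd6 from P4, at the end the former H1 from P5, and no rearranged form was examined. And what about the charge? The complex is a cation with one charge, taken without a counterion.

Now I walk through the shape. I follow the hydrogen first, from the carbon that loses it. C1-H1 is 1.21 Å at the start and 1.68 Å at the saddle. Then I look at where it lands. At the transition state Pd6-H1 is 1.59 Å, at the end 1.58 Å. Next comes the metal's hold on the carbons. At the start Pd6-C1 is 2.30 Å, at the transition state 2.26 Å. At the saddle point Pd6-C3 is 2.16 Å; it is 2.04 Å at the start and 2.29 Å at the end. Between those carbons the alkene takes form. At the start C3-C1 is 1.49 Å, at the transition state 1.40 Å, at the end 1.36 Å. The phosphorus atoms come last. Pd6-P4 measures 2.29 Å at the saddle point, against 2.35 Å at the start and 2.24 Å at the end. Pd6-P5 passes from 2.26 Å through 2.32 Å at the transition state to 2.36 Å.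

I want to know what stands behind the energies before I read them. OrbMol v2 was fitted to ωB97M-V/def2-TZVPD, and a small network taught at that level on similar steps corrected the electronic energies. With that in hand, I fix the reference. The measure is gas-phase electronic energy, from the first minimum. The barrier is a climb of 3.9 kcal/mol to the saddle point. The barrier belongs to one starting conformer. Then I compare the two ends. End minus start comes to 0.7 kcal/mol, and the two count as level. One last note for my own reading of these values. Zero-point energy is left out of the electronic energies, and a hydrogen moves in this step.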